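Start with the reaction as drawn, and read it with me: `CCC(=O)[C@H:4]([CH:2]=[CH2:7])[N+:5](C)(C)[O-:3]>>CCC(=O)/[CH:4]=[CH:2]\[CH2:7][O:3][N:5](C)C`. What do you see around the reacting atoms? C4 carries N5, a ketone carbonyl group and a vinyl group made of C2 and C7. The carbonyl carbon bears an ethyl group in turn. N5 bears two methyl groups and O3, with a formal positive charge on N5 and a formal negative charge on O3. Which bonds must change? C4-N5 breaks and C7-O3 forms. Compare the two sides and you also see that C2-C4 rises to a double bond, while C7-C2 drops to a single bond. The step drawn here, read from left to right, is a [2,3]-Meisenheimer rearrangement of an allylic amine oxide.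

The saddle point has an s-cis shape: the non-reacting carbonyl group on C4 has its oxygen on the same side of its bond to C4 as the forming double bond C2-C4. That saddle point and the minima on both sides were optimised at B3LYP-D3(BJ)/def2-SVP in the gas phase, and every other level here is a single point on those structures. So two questions are open for you. How high is the barrier at the geometry's own level? And how far does the number differ from level to level?

Unless the sentence names something else, read every energy as electronic energy at B3LYP-D3(BJ)/def2-SVP in the gas phase and every barrier as measured from the reactant at its lowest located minimum. Begin at home: the calculation gives the step a barrier of 10.8 kcal/mol above the reactant at its lowest located minimum, in electronic energy at B3LYP-D3(BJ)/def2-SVP in the gas phase. The step comes with a reaction energy that comes to -17.3 kcal/mol between the reactant and the product, each at its lowest located minimum, in electronic energy at B3LYP-D3(BJ)/def2-SVP in the gas phase.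

Now swap the basis set alone. What comes out? The step shows a barrier of 11.6 kcal/mol above the reactant at its lowest located minimum, in electronic energy at B3LYP-D3(BJ)/6-31G(d)//B3LYP-D3(BJ)/def2-SVP in the gas phase. Its two ends stand at a reaction energy that comes to -16.8 kcal/mol between the reactant and the product, each at its lowest located minimum, in electronic energy at B3LYP-D3(BJ)/6-31G(d)//B3LYP-D3(BJ)/def2-SVP in the gas phase. And the shift? Going from B3LYP-D3(BJ)/def2-SVP to B3LYP-D3(BJ)/6-31G(d)//B3LYP-D3(BJ)/def2-SVP, in electronic energy in the gas phase, moves the barrier, counted from the reactant at its lowest located minimum, by 0.8 kcal/mol: the two values count as about the same.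

Next comes a pair that shares one functional and differs in basis set. With the first of these you find a barrier of 15.4 kcal/mol above the reactant at its lowest located minimum, in electronic energy at ωB97X-D/def2-SVP//B3LYP-D3(BJ)/def2-SVP in the gas phase. The same level has a reaction energy that comes to -17.5 kcal/mol between the reactant and the product, each at its lowest located minimum, in electronic energy at ωB97X-D/def2-SVP//B3LYP-D3(BJ)/def2-SVP in the gas phase. Against home, going from B3LYP-D3(BJ)/def2-SVP to ωB97X-D/def2-SVP//B3LYP-D3(BJ)/def2-SVP, in electronic energy in the gas phase, raises the barrier, counted from the reactant at its lowest located minimum, by 4.6 kcal/mol. The second of the pair has a barrier of 16.5 kcal/mol above the reactant at its lowest located minimum, in electronic energy at ωB97X-D/def2-TZVP//B3LYP-D3(BJ)/def2-SVP in the gas phase. Beside it stands a reaction energy that comes to -14.5 kcal/mol between the reactant and the product, each at its lowest located minimum, in electronic energy at ωB97X-D/def2-TZVP//B3LYP-D3(BJ)/def2-SVP in the gas phase. Its shift? Going from B3LYP-D3(BJ)/def2-SVP to ωB97X-D/def2-TZVP//B3LYP-D3(BJ)/def2-SVP, in electronic energy in the gas phase, raises the barrier, counted from the reactant at its lowest located minimum, by 5.7 kcal/mol.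

Two levels remain. Take them in turn. The step now shows a barrier of 18.8 kcal/mol above the reactant at its lowest located minimum, in electronic energy at M06-2X/def2-TZVP//B3LYP-D3(BJ)/def2-SVP in the gas phase. It comes with a reaction energy that comes to -13.7 kcal/mol between the reactant and the product, each at its lowest located minimum, in electronic energy at M06-2X/def2-TZVP//B3LYP-D3(BJ)/def2-SVP in the gas phase. As for the shift, going from B3LYP-D3(BJ)/def2-SVP to M06-2X/def2-TZVP//B3LYP-D3(BJ)/def2-SVP, in electronic energy in the gas phase, raises the barrier, counted from the reactant at its lowest located minimum, by 8.0 kcal/mol. And the last one? You find a barrier of 18.5 kcal/mol above the reactant at its lowest located minimum, in electronic energy at ωB97M-V/def2-TZVP//B3LYP-D3(BJ)/def2-SVP in the gas phase. The step carries a reaction energy that comes to -13.5 kcal/mol between the reactant and the product, each at its lowest located minimum, in electronic energy at ωB97M-V/def2-TZVP//B3LYP-D3(BJ)/def2-SVP in the gas phase. Finally, going from B3LYP-D3(BJ)/def2-SVP to ωB97M-V/def2-TZVP//B3LYP-D3(BJ)/def2-SVP, in electronic energy in the gas phase, raises the barrier, counted from the reactant at its lowest located minimum, by 7.7 kcal/mol.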